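We need two new bonds in `Fc1cccc([N:6]=[N+:4]=[N-:3])c1.C[C:1](C(=O)C(F)(F)F)=[CH2:5]>>C[C@:1]1(C(=O)C(F)(F)F)[N:3]=[N:4][N:6](c2cccc(F)c2)[CH2:5]1`: N6-C5 and N3-C1. As drawn, no bond breaks outright; C5-C1 drops to a single bond, and N6-N4 drops to a single bond. Let us read the partners on the board. The nitrogen chain runs N6, N4, N3, with the fluorinated benzene ring on N6, the formal positive charge on N4 and the formal negative charge on N3. The double bond runs from C5, a methylene end, to C1, which carries a methyl group and the carbonyl group bearing the trifluoromethyl group. N6 pairs with C5 and N3 with C1, so the product holds a five-membered ring of C1, C5, N6, N4 and N3, and the formal charges are gone.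

As drawn, from left to right, this step is a 1,3-dipolar cycloaddition of an azide to an alkene.

One saddle point can carry several barrier numbers, so we have to be careful about what we write down. How high is the climb to this saddle point? How far does that number move when we keep the structures and change the level? And where does the step end?

We fix our terms here: the setting, unless another is named: electronic energy, ωB97M-V/def2-TZVP//B3LYP-D3(BJ)/def2-SVP, the gas phase, with a barrier measured from the separated molecules. The calculation assigns this saddle point a barrier of 16.0 kcal/mol at ωB97M-V/def2-TZVP//B3LYP-D3(BJ)/def2-SVP in the gas phase, in electronic energy, above the separated molecules.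

Now we hold the structures still and evaluate the energy again at other levels. On the geometries optimised at B3LYP-D3(BJ)/def2-SVP, the saddle point's and those of the minima on both sides, the barrier in electronic energy above the separated molecules in the gas phase comes to 9.9 kcal/mol at B3LYP-D3(BJ)/def2-SVP, 8.8 kcal/mol at B3LYP-D3(BJ)/6-31G(d), 13.8 kcal/mol at PBE0-D3(BJ)/def2-TZVP, 13.9 kcal/mol at ωB97X-D/def2-SVP and 16.0 kcal/mol at ωB97M-V/def2-TZVP.

We write the shifts beneath one another, each taken from the level that produced the geometries. Set against B3LYP-D3(BJ)/def2-SVP, B3LYP-D3(BJ)/6-31G(d)//B3LYP-D3(BJ)/def2-SVP lowers the barrier, counted from the separated molecules, by 1.1 kcal/mol; both barriers are in electronic energy in the gas phase. Beneath that, set against B3LYP-D3(BJ)/def2-SVP, PBE0-D3(BJ)/def2-TZVP//B3LYP-D3(BJ)/def2-SVP raises the barrier, counted from the separated molecules, by 3.9 kcal/mol; both barriers are in electronic energy in the gas phase. And on the next line, set against B3LYP-D3(BJ)/def2-SVP, ωB97X-D/def2-SVP//B3LYP-D3(BJ)/def2-SVP raises the barrier, counted from the separated molecules, by 4.0 kcal/mol; both barriers are in electronic energy in the gas phase.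

That leaves the far end of the path, the closed ring itself. The step shows a -16.8 kcal/mol reaction energy at B3LYP-D3(BJ)/def2-SVP in the gas phase, in electronic energy, between the minima at the two ends of the path. It also shows a -21.8 kcal/mol reaction energy at ωB97M-V/def2-TZVP//B3LYP-D3(BJ)/def2-SVP in the gas phase, in electronic energy, between the minima at the two ends of the path.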